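Start with the frontier orbitals, and for that the two molecules need names: partner A is `[CH2-:5][N+:4]#[C:9]c1ccc(Br)cc1`, which bears N4, C5 and C9, and partner B is `CN(C)[C:3]#[N:1]`, which bears N1 and C3. Partner A has the HOMO of partner A at -5.6 eV at B3LYP-D3(BJ)/def2-SVP and the LUMO of partner A at -1.8 eV at B3LYP-D3(BJ)/def2-SVP. Partner B has the HOMO of partner B at -6.6 eV at B3LYP-D3(BJ)/def2-SVP and the LUMO of partner B at 1.0 eV at B3LYP-D3(BJ)/def2-SVP. Which pairing of filled and empty orbital is the closer one? Here the gap from the HOMO of partner A to the LUMO of partner B at B3LYP-D3(BJ)/def2-SVP, 6.6 eV, is larger than the gap from the HOMO of partner B to the LUMO of partner A at B3LYP-D3(BJ)/def2-SVP, 4.8 eV.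

Now the drawn step: `Brc1ccc([C:9]#[N+:4][CH2-:5])cc1.CN(C)[C:3]#[N:1]>>CN(C)[C:3]1=[N:1][CH2:5][N:4]=[C:9]1c1ccc(Br)cc1`. The step drawn here, read from left to right, is a 1,3-dipolar cycloaddition of a nitrile ylide to a cyano group.

Read the structures. In partner A, N4 stands between C9 and C5. C9 holds the bromophenyl ring, N4 carries a formal positive charge, and C5 is a methylene end with a formal negative charge. In partner B, C3 carries the dimethylamino group and is drawn triple-bonded to N1. Two bonds form, C9-C3 and C5-N1. The product holds a five-membered ring, with the dimethylamino group and the bromophenyl ring on neighbouring ring atoms. C3-N1 is drawn triple in partner B and double in the product, and C9-N4 is drawn triple in partner A and double in the product. C5-N4 is drawn single on both sides, and the drawing leaves its fate open.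

Open questions for the saddle point: how long are the new bonds, how far has each come, and what has happened to C3-N1 and C5-N4? By bond order is meant the Wiberg bond order in the IAO basis, by charge the IAO charge, at B3LYP-D3(BJ)/def2-SVP.

The optimised saddle point has C9-C3 at 2.43 Å and C5-N1 at 2.11 Å at the transition state. For scale, the product end of the path has C9-C3 at 1.51 Å at the product end of the path and C5-N1 at 1.44 Å. On bond orders, the bond order of C5-N1 at the transition state, 0.31, is larger than that of C9-C3, 0.24. In terms of progress, C9-C3 stands at 24% of its change in bond order at the transition state, and C5-N1 stands at 30% of its change in bond order. Over both, on average the two forming bonds stand at 27% of their change in bond order, and the calculation assigns a synchronicity of 0.88 at the transition state. The two existing bonds show a bond order of 2.50 for C3-N1 at the transition state and a bond order of 1.50 for C5-N4.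

Where does the saddle point lie between the two ends? In the calculation, the transition state is early, and the path has a single stage.

What happens to the charge at the two ends of the C5-N1 contact? C5 goes from a charge of -0.26 e on C5 at the reactant end of the path to a charge of -0.08 e on C5 at the transition state. N1 goes from a charge of -0.34 e on N1 at the reactant end of the path to a charge of -0.31 e on N1 at the transition state.

That leaves the energies: how high is the saddle point, and where does the step end? Unless something else is named, an energy here is an electronic energy at ωB97M-V/def2-TZVP on geometries from B3LYP-D3(BJ)/def2-SVP in the gas phase and a barrier is counted from the complex of the two partners. The climb comes out as a barrier of 18.5 kcal/mol above the complex of the two partners, in electronic energy at ωB97M-V/def2-TZVP//B3LYP-D3(BJ)/def2-SVP in the gas phase. The step closes with a reaction energy that comes to -63.2 kcal/mol between the minima at the two ends of the path, in electronic energy at ωB97M-V/def2-TZVP//B3LYP-D3(BJ)/def2-SVP in the gas phase.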